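Bonds to make and break in `[H]/N=[C:8](\C=C)[N+:3]#[C-:7]>>[H]/N=[C:8](\C=C)[C:7]#[N:3]`: C8-C7 has to form and C8-N3 has to break.

The bonds that change in this step: a carbon-carbon bond forms and a carbon-nitrogen bond breaks; the members of its class, steps that start from one molecule, drawn from a public data set and recomputed here, share this pattern. Of a structure only the changing bonds, and which of them have an atom in common, decide on membership; 10 non-hydrogen atoms is the largest member's size.

Notes on the reactant: it is an open-chain molecule with no ring, and everything happens around the imine carbon C8. C8 carries three things: a double bond to the imine nitrogen, which has one hydrogen on it; a vinyl group; and the isocyano group, bonded through N3. That isocyano group is drawn with a triple bond between N3 and C7, with a formal positive charge on N3 and a formal negative charge on C7, the terminal atom. Nothing else in the molecule is charged as drawn, and the molecule as a whole is neutral. C7 has no substituent of its own, and the one neighbour of N3 besides C7 is C8. The reacting atoms are these three: C8, N3 and C7. At the saddle point they form a ring of three atoms. In the product the new bond is C8-C7: C8 now bears a cyano group through C7, N3 is the terminal atom, and neither N3 nor C7 has a formal charge.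

Geometries from B3LYP-D3(BJ)/def2-SVP; on them electronic energies in the gas phase, barriers from the minimum at the reactant end of the path. Between M06-2X/def2-TZVP and ωB97M-V/def2-TZVP this step's barrier moves by -0.7 kcal/mol: from 36.9 kcal/mol to 36.2 kcal/mol. That move has a median of -0.4 kcal/mol in its class (155 steps computed alike) and runs from -1.3 kcal/mol to +1.2 kcal/mol in eight of ten: this step lies inside that span. A small median move, -0.4 kcal/mol: the allowance is what to mind; take the barrier at M06-2X/def2-TZVP of a next step computed alike and add the median of its class; the barrier at ωB97M-V/def2-TZVP should lie within 1.6 kcal/mol of that: the sum lay that near in eight of ten or more of the steps counted. Left as it stands, this step's 36.9 kcal/mol at M06-2X/def2-TZVP lies 0.7 kcal/mol from its barrier at ωB97M-V/def2-TZVP; the class's median added gives a sum of 36.5 kcal/mol, 0.3 kcal/mol away: within the allowance. This step is itself among the 155 steps counted.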